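Let us begin with what the forecaster could see, and what stayed hidden. It could see the two drawn structures, `[H]/N=[C-:8]/[CH:1]=[CH:9]\[N+:3](=[CH2:2])[CH3:5]` on the left of the board and `[H]/N=[C:8](/[CH:1]=[CH:9]\[N:3]=[CH2:2])[CH3:5]` on the right, together with the list of bonds that change. It saw no energy, no length and no bond order from any calculation.

We read the drawing ourselves. The methyl carbon C5 sits on N3, which carries the formal positive charge and a double bond to the methylene carbon C2. At the other end of the chain, past C9 and C1, stands C8 with the formal negative charge, doubly bonded to a nitrogen that bears a hydrogen. In the product no atom carries a formal charge. The methyl group has moved across: C5-N3 breaks and C5-C8 forms.

Now the forecast. The forecaster reasoned that cancelling the two formal charges should make the step strongly downhill. It thought that separated charges without a surrounding medium would be costly for the reactant, and that this should push the barrier down. The forecaster pictured the methyl carbon handed from nitrogen to carbon within a cyclic arrangement that could not be linear, so it expected some intrinsic cost. The forecaster judged the carbanion a potent nucleophile, and it judged the departing neutral imine a good leaving group. On balance it expected a barrier below what thermal methyl shifts in neutral molecules would need. The forecaster argued that a strongly downhill step should have a transition state close to the reactant. It expected the bond to nitrogen to be stretched only somewhat, and it expected the new bond to carbon to be still long.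

We turn to the computed geometry, one bond at a time. For the breaking bond we start from a C5-N3 distance of 1.47 Å at the reactant end of the path, and the saddle point has a C5-N3 distance of 2.10 Å at the transition state. On this carbon-nitrogen separation, the forecast of 1.95 Å for C5-N3 came out 0.15 Å too short, which counts as a hit. For the other bond the optimised structure shows a C5-C8 distance of 2.41 Å, on the way to a C5-C8 distance of 1.51 Å at the product end of the path. The blind forecast of 2.15 Å for C5-C8 at the transition state came out 0.26 Å too short. The saddle point itself carries a single imaginary frequency of 502i cm-1, and of the stretching of the two forming and breaking bonds in the imaginary mode, C5-C8 makes up 59%.

How far have the two bonds come at that point? A word on definitions before we go on: the bond orders are of Wiberg's kind, in the IAO basis and the charges are IAO charges, at B3LYP-D3(BJ)/def2-SVP. We find C5-N3 with a bond order of 0.40 at the transition state and C5-C8 with a bond order of 0.27. In terms of progress, C5-N3 has made 60% of its change in bond order, while C5-C8 has made 26% of its change in bond order. Averaging over both, the two forming and breaking bonds have made 43% of their change in bond order on average. As to where the saddle point lies along the path: the blind forecast that the transition state would be early does not hold: the saddle point is central.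

The migrating carbon deserves a glance as well. Its charge goes from -0.28 e on C5 at the reactant end of the path to -0.46 e on C5 at the transition state.

What remains on the board is the energy, and for that we need a convention: unless something else is named, an energy here is an electronic energy at ωB97M-V/def2-TZVP on geometries from B3LYP-D3(BJ)/def2-SVP in the gas phase, and a barrier is counted from the minimum at the reactant end of the path. For the step as a whole we get a reaction energy in electronic energy between the minima at the two ends of the path at ωB97M-V/def2-TZVP//B3LYP-D3(BJ)/def2-SVP in the gas phase that comes to -49.4 kcal/mol. The climb to the saddle point comes out as a barrier of 41.8 kcal/mol in electronic energy above the minimum at the reactant end of the path at ωB97M-V/def2-TZVP//B3LYP-D3(BJ)/def2-SVP in the gas phase. Set against that number, the blind forecast of 21.0 kcal/mol for the barrier in electronic energy above the minimum at the reactant end of the path at ωB97M-V/def2-TZVP//B3LYP-D3(BJ)/def2-SVP in the gas phase came out 20.8 kcal/mol too low.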